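Which bonds are made and broken between the named atoms in `CC(C)[C:9]#[CH:7].C[BH:2]C>>CC(C)[C:9](=[CH2:7])[B:2](C)C`, and what is each molecule on the two sides?

As drawn, from left to right, this step is a hydroboration of an alkyne by a free monomeric borane, boron and hydrogen adding to one side over four centres.

C9-B2 forms, C7-H2 forms and B2-H2 breaks. The left side holds two molecules. The alkyne `[CH:7]#[C:9]C(C)C`, isopropylacetylene, has C7 as its terminal carbon, bearing one hydrogen of its own, and C9 as its inner carbon, bearing the isopropyl group. The borane `C[BH:2]C`, dimethylborane, has two methyl groups on B2, and H2 is the hydrogen on boron. The right side holds one molecule, the alkenylborane `[CH2:7]=[C:9]([B:2](C)C)C(C)C`. In it, the dimethylboryl group stands on C9, beside the isopropyl group, with B2 bonded to three carbons and carrying no hydrogen. The former H2 stands on C7, which is now a methylene end with two hydrogens. C9-C7, a triple bond on the left, drops to a double bond.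

Everything here is at B3LYP-D3(BJ)/def2-SVP in the gas phase, the geometries and harmonic frequencies too; the class is one in which two molecules become one; for both reaction energies the reactant side's energy is taken off the product side's: a difference between the separate, relaxed molecules of the two sides. This step has an electronic reaction energy of -50.3 kcal/mol; with zero-point energy it stands at -45.8 kcal/mol: a correction of +4.5 kcal/mol. The correction is a change in zero-point energy, the energy that every vibration keeps even at absolute zero: where two molecules join, part of their translation and rotation turns into new vibrations, which add to the product side's zero-point energy. Whatever the class, over 22,029 computed steps in which two molecules become one, the largest with 28 non-hydrogen atoms, +4.5 kcal/mol is the median correction, and from +3.4 kcal/mol to +5.6 kcal/mol lie four in five; where no class is known, add 4.5 kcal/mol to the electronic reaction energy and keep a margin of 1.1 kcal/mol. That count is mostly of cycloadditions, though, and a whole class of any kind can lie outside its margin. Counting this class alone, 104 steps give a median correction of +4.4 kcal/mol, four in five between +3.8 kcal/mol and +4.6 kcal/mol; this step lies inside that range. The class's rule gives a further step's reaction energy with zero-point energy as its electronic reaction energy plus 4.4 kcal/mol, give or take 0.6 kcal/mol (how far that range reaches from its median); the margins told here describe the correction's spread, not the reaction energy's accuracy. For this step the coarser estimate, -45.8 kcal/mol, meets the computed value to the tenth. With the class's median instead, -50.3 kcal/mol plus 4.4 kcal/mol makes -45.9 kcal/mol, 0.1 kcal/mol away from the computed -45.8 kcal/mol, inside the class's margin of 0.6 kcal/mol; here the coarser rule comes nearer.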